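How far does the barrier of this step depend on the kind of calculation, and what should I allow for on the next step of its class?

Start with the groups at the reacting atoms, in the reaction as drawn: `C/[N:9]=[N+:1](\C)[N-:3]c1ccccc1.Br[C:8]#[CH:5]>>C[N:9]1[N:1](C)[N:3](c2ccccc2)[C:8](Br)=[CH:5]1`. As drawn, from left to right, this step is a 1,3-dipolar cycloaddition of an azimine to an alkyne.

The azimine `C/[N:9]=[N+:1](\C)[N-:3]c1ccccc1` is a chain of three nitrogen atoms, N9, N1 and N3, and each of them carries one substituent. N9, at one end of the chain, bears a methyl group and is joined to N1 by a double bond. N1, in the middle, bears the second methyl group and the formal positive charge. N3, at the other end, bears the phenyl group and the formal negative charge, and a single bond joins it to N1. The alkyne `Br[C:8]#[CH:5]` has two carbon atoms joined by a triple bond: C8 bears the bromine atom and C5 bears a hydrogen atom.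

Now pair the ends by their labels. The methyl-bearing end N9 meets the hydrogen-bearing carbon C5, and the new bond N9-C5 forms. The phenyl-bearing end N3 meets the bromine-bearing carbon C8, and the new bond N3-C8 forms. In the same step N9-N1 drops to a single bond, and the triple bond C5-C8 drops to a double bond.

In the product `CN1C=C(Br)N(c2ccccc2)N1C` the two new bonds close a ring of five atoms, three nitrogen and two carbon, free of formal charges, and each ring atom keeps the group it brought.

Counted from the separated molecules: electronic energies, gas phase, geometries from B3LYP-D3(BJ)/def2-SVP throughout. At B3LYP-D3(BJ)/def2-SVP this step's barrier is 11.0 kcal/mol, at B3LYP-D3(BJ)/def2-TZVP 14.6 kcal/mol: a move by +3.6 kcal/mol. Eight of ten of the 255 steps of its class computed alike show a move between +3.7 kcal/mol and +6.3 kcal/mol, with a median of +5.2 kcal/mol: this step lies under the lower end of that span. For a next step of this class computed alike: add the class's median to the barrier at B3LYP-D3(BJ)/def2-SVP and allow for 1.5 kcal/mol: so near the sum came to the barrier at B3LYP-D3(BJ)/def2-TZVP in eight of ten or more of these steps. This step's own sum, 16.2 kcal/mol, misses its barrier at B3LYP-D3(BJ)/def2-TZVP by 1.6 kcal/mol: more than the allowance.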